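What the forecaster could see was a pair of drawn structures, the bonds that change between them, and the level and medium of the calculation; what it could not see was any number that the calculation produced. The reaction is `CNC(O)/[N:6]=[CH:7]\C>>CNC(O)/[NH+:6]=[C-:7]\C`. In the reactant `C/[CH:7]=[N:6]\C(O)NC`, H7 sits on C7, which is doubly bonded to N6 and also bears a methyl group. N6 is bonded in turn to a carbon that holds a hydroxyl group and a methylamino group. In the product `C/[C-:7]=[NH+:6]\C(O)NC`, the former H7 sits on N6, which is drawn with a formal positive charge, and C7 is drawn with a formal negative charge. Two bonds change: N6-H7 forms and C7-H7 breaks. The reacting atoms H7, C7 and N6 make a ring of three atoms at the transition state.

The forecaster reasoned that a hydrogen bridging two doubly bonded neighbours in so tight a ring would be electronically disfavoured. It thought that the bond from carbon to hydrogen would be hard to break, since no base is at hand to assist. The forecaster judged that the carbanion next to a methyl group would be poorly stabilised, and that the product would therefore stand high above the reactant. From these two reasons together, a costly product and a tight cyclic saddle point, it expected a very large barrier. The forecaster argued further that a transition state before such a product should look like that product. It therefore expected H7 to be closer to N6 than to C7, with the breaking bond stretched and the forming bond already substantially made, and it guessed that the transition state would be late.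

Now the saddle point itself. The calculation gives 1.20 Å for N6-H7 and 1.32 Å for C7-H7 at the transition state. A word on definitions comes next: by bond order is meant the Wiberg bond order in the IAO basis, by charge the IAO charge, at B3LYP-D3(BJ)/def2-SVP on the data set's geometries. In these terms the calculation gives a bond order of 0.45 for N6-H7 at the transition state and a bond order of 0.41 for C7-H7. On how far each bond has come: N6-H7 has made 50% of its change in bond order, and C7-H7 has made 56% of its change in bond order. For the pair, the two forming and breaking bonds have made 53% of their change in bond order on average, and the calculation assigns a synchronicity of 0.94 at the transition state. The charges on the three ring atoms come out as N6 with a charge of -0.34 e at the transition state, H7 with a charge of 0.33 e and C7 with a charge of -0.12 e.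

The question of height needs a convention: unless something else is named, an energy here is an electronic energy at B3LYP-D3/TZVP in the gas phase, and a barrier is counted from the reactant as the data set optimised it on its own. The energies are the RGD1 data set's own, at B3LYP-D3/TZVP; the set assigned the saddle point to this reaction with a trained classifier and reports no path followed from it at a DFT level; bond orders and charges are ours, at B3LYP-D3(BJ)/def2-SVP on the data set's geometries. For the forward direction the calculation gives a barrier of 79.9 kcal/mol in electronic energy at B3LYP-D3/TZVP in the gas phase (above the reactant as the data set optimised it on its own). Between the two sides it gives a reaction energy of 36.6 kcal/mol in electronic energy at B3LYP-D3/TZVP in the gas phase (between the molecules of the two sides, each as the data set optimised it on its own). For the way back it gives a reverse barrier of 43.4 kcal/mol in electronic energy at B3LYP-D3/TZVP in the gas phase (above the product as the data set optimised it on its own).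

The verdicts can then be taken item by item. On the height: the blind forecast of 68.0 kcal/mol for the barrier in electronic energy at B3LYP-D3/TZVP in the gas phase (above the reactant as the data set optimised it on its own) came out 11.9 kcal/mol too low. On the forming bond: the blind forecast of 1.30 Å for N6-H7 at the transition state came out 0.10 Å too long, which counts as a hit. On the breaking bond: the forecast of 1.40 Å for C7-H7 came out 0.08 Å too long, which counts as a hit. On the position of the saddle point: the blind forecast that the transition state would be late does not hold: the saddle point is central.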